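At the reactant end of the path two separate molecules lie side by side. One is `COC(=O)C[N+:9](=[CH2:7])[O-:4]`, in which N9 carries a formal positive charge, is drawn with a double bond to the methylene carbon C7, and holds the negatively charged O4. The other is `N#CC[CH:5]=[CH2:2]`, whose terminal methylene C2 is doubly bonded to C5, the carbon that bears the cyanomethyl group. The product, `COC(=O)C[N:9]1[CH2:7][CH2:2][C@@H:5](CC#N)[O:4]1`, is a saturated ring of five atoms, in which N9 keeps its ester-bearing side chain and C5 has become a stereocentre next to the ring oxygen.

Reading the drawn structures against one another gives the list of changes. C7-C2 forms and O4-C5 forms. C7-N9 drops to a single bond, and C2-C5 drops to a single bond. The formal charges on N9 and O4 are gone in the product. At the transition state the reacting atoms form a ring of five atoms, and the arrangement treated here is the endo one.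

Three questions are open. How high is the energy along the way, and where does it peak? Where in the course of the bond changes does the transition state lie? Do the changes come in one stage or in several?

Two conventions are needed. On energies, barriers are counted from the complex of the two partners; unless something else is named they are given in electronic energy, in the gas phase, at B3LYP-D3(BJ)/def2-SVP. On the bonds, by bond order is meant the Wiberg bond order in the IAO basis, by charge the IAO charge.

The place to look near the start of the stretch is the pair of contacts between the ends of the two molecules, C7 to C2 and O4 to C5: at 4% of the stretch of the path in which the bonds change the electronic energy at B3LYP-D3(BJ)/def2-SVP in the gas phase is 4.2 kcal/mol above the complex of the two partners, with C7-C2 at 2.70 Å (bond order 0.06), O4-C5 at 2.56 Å (0.06).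

The next matter is the top of the profile. For this case the calculation finds a barrier of 14.4 kcal/mol in electronic energy above the complex of the two partners at B3LYP-D3(BJ)/def2-SVP in the gas phase. A single-point treatment on the same geometries yields a barrier of 18.3 kcal/mol in electronic energy above the complex of the two partners at ωB97M-V/def2-TZVP//B3LYP-D3(BJ)/def2-SVP in the gas phase. As to its position, the transition state lies at 48% of the stretch of the path in which the bonds change. Judged by how far the bond changes have come, the transition state is early.

How each of the two new bonds progresses can be stated individually. C7-C2 is half changed at 52% of the stretch of the path in which the bonds change. O4-C5 is half changed at 60% of that stretch. On the number of stages, along the path the bonds change in one stage.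

What remains is the product side of the summit, where the same two contacts are again the thing to inspect, now alongside the energy that the system retains there: at 75% of the stretch of the path in which the bonds change the electronic energy at B3LYP-D3(BJ)/def2-SVP in the gas phase is 2.3 kcal/mol above the complex of the two partners, with C7-C2 at 1.75 Å (bond order 0.83), O4-C5 at 1.88 Å (0.65).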